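At the reactant end of the path two separate molecules are present, the azomethine ylide `C/[N+:7]([CH2-:5])=[CH:3]/C` and the alkene `C[C:9](C)=[CH:2]C(F)F`. The step as drawn runs `C/[N+:7]([CH2-:5])=[CH:3]/C.C[C:9](C)=[CH:2]C(F)F>>C[N:7]1[CH2:5][C@H:2](C(F)F)[C:9](C)(C)[C@@H:3]1C`. The step drawn here, read from left to right, is a 1,3-dipolar cycloaddition of an azomethine ylide to an alkene. In the azomethine ylide, N7 carries the formal positive charge and bears a methyl group. A single bond joins N7 to the methylene end C5, which carries the formal negative charge, and a double bond joins N7 to C3, which bears a methyl group as well. In the alkene, a double bond joins C9, which bears two methyl groups, to C2, which bears the difluoromethyl group. Two new bonds form, C3-C9 and C5-C2. In the product, C3-N7 drops to a single bond, C9-C2 drops to a single bond, and a five-membered ring of N7, C5, C2, C9 and C3 closes. This ring keeps the methyl group on N7, the difluoromethyl group on C2, two methyl groups on C9 and a methyl group on C3. The transition state in question is the exo one, with the difluoromethyl group as reference group, and its reacting atoms form a ring of five atoms.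

The path can now be followed from this end. The setting, unless another is named: electronic energy, B3LYP-D3(BJ)/def2-SVP, the gas phase, with a barrier measured from the complex of the two partners. Throughout, by bond order is meant the Wiberg bond order in the IAO basis. The gaps to watch are those between C3 and C9 and between C5 and C2. 24% of the way along the stretch of the path in which the bonds change, the electronic energy at B3LYP-D3(BJ)/def2-SVP in the gas phase lies 3.9 kcal/mol above the complex of the two partners; C3-C9 measures 2.60 Å (bond order 0.17), C5-C2 measures 2.59 Å (0.17). Where on this stretch does the transition state lie? The transition state lies at 34% of the stretch of the path in which the bonds change. How high is this saddle point? The calculation assigns it a 4.4 kcal/mol barrier in electronic energy above the complex of the two partners at B3LYP-D3(BJ)/def2-SVP in the gas phase. Beside it stands a 6.5 kcal/mol barrier in electronic energy above the complex of the two partners at ωB97M-V/def2-TZVP//B3LYP-D3(BJ)/def2-SVP in the gas phase. How far have the bond changes come at the transition state? Judged by how far the bond changes have come at the transition state, 24% on average (under 40% early, over 60% late), the transition state is early; the per cent of the stretch says where it lies on the way, which is another measure.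

The same four atoms, C3, C9, C5 and C2, are the ones to look at on the other side of the barrier. 50% of the way along the stretch of the path in which the bonds change, the electronic energy at B3LYP-D3(BJ)/def2-SVP in the gas phase lies 1.3 kcal/mol above the complex of the two partners; C3-C9 measures 2.27 Å (bond order 0.46), C5-C2 measures 2.27 Å (0.46). The point at 50% of that stretch is not the path's end: its energy stands 57.6 kcal/mol above the minimum at the product end of the path. Over the whole path, the calculation gives a -56.3 kcal/mol reaction energy in electronic energy between the minima at the two ends of the path at B3LYP-D3(BJ)/def2-SVP in the gas phase. Do C3-C9 and C5-C2 change one after the other, or together? Along the path C3-C9 and C5-C2 change together. On the scale of that stretch, C3-C9 is half changed at 52% of the stretch of the path in which the bonds change, and C5-C2 is half changed at 53% of that stretch. The path runs in one stage.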